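Here is the one change, and you can see it at once: the alkene `C/[CH:6]=[CH:1]\C(F)(F)F` carries a trifluoromethyl group on C1, and the alkene `C/C=C\OC(F)(F)F` carries a trifluoromethoxy group on that same carbon. Everything else stays as it was, including the partner `[CH2-]/[N+](C)=C\C(C)=O`, the dipole that both alkenes meet.

Draw the reaction for the trifluoromethyl member and you get `C/[N+:8]([CH2-:4])=[CH:7]/[C:2](C)=O.C/[CH:6]=[CH:1]\C(F)(F)F>>C[N:8]1[CH2:4][C@@H:6](C)[C@@H:1](C(F)(F)F)[C@H:7]1[C:2](C)=O`. Two bonds form, C7-C1 and C4-C6. The product `CC(=O)[C@@H]1[C@H](C(F)(F)F)[C@H](C)CN1C` contains a five-membered ring, and the trifluoromethoxy member gives its counterpart `CC(=O)[C@@H]1[C@H](OC(F)(F)F)[C@H](C)CN1C`.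

Now, where does the group sit relative to the reacting atoms? Directly on one of them: C1 is an atom that gains a bond, and C6, at the other end of the alkene, gains the other new bond. You have three questions to put. What happens to the barrier? Which new bond, if either, looks different at the transition state, the one at C1 or the one at C6? And does the step end in a different place?

Take the barrier. One word on the terms: here the level is ωB97M-V/def2-TZVP//B3LYP-D3(BJ)/def2-SVP in the gas phase, energies are told in electronic energy and a barrier is measured from the separated molecules, save where something else is named. Each member's transition state is the exo one; the endo paths are not compared here. Going from the trifluoromethyl member to the trifluoromethoxy member raises the barrier in electronic energy above the separated molecules at ωB97M-V/def2-TZVP//B3LYP-D3(BJ)/def2-SVP in the gas phase by 2.6 kcal/mol, from 4.8 kcal/mol to 7.4 kcal/mol.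

Now look at each transition state, one bond at a time. Start with C7-C1, the new bond at the carbon that carries the group, and read C4-C6 beside it. In the calculation you meet lengths of 2.54 Å for C7-C1 and 2.24 Å for C4-C6 at the transition state of the trifluoromethyl member, and beside them stand lengths of 2.54 Å for C7-C1 and 2.16 Å for C4-C6 at the transition state of the trifluoromethoxy member. One word on terms again: by bond order is meant the Wiberg bond order in the IAO basis, at B3LYP-D3(BJ)/def2-SVP. The two members are about the same in the C7-C1 distance, the mean share of their change in bond order that the two forming bonds have made and the synchronicity, all at the transition state.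

What about the bond at the other alkene carbon, C4-C6? C4-C6 at the transition state of the trifluoromethoxy member, 2.16 Å, is shorter than that bond at the transition state of the trifluoromethyl member, 2.24 Å. Where do the two saddle points stand on the path? The transition state is early in both members. And where does the step end? The reaction energy in electronic energy between the separate, relaxed molecules of the two sides at ωB97M-V/def2-TZVP//B3LYP-D3(BJ)/def2-SVP in the gas phase for the trifluoromethyl member, -55.6 kcal/mol, and that for the trifluoromethoxy member, -56.0 kcal/mol, are about the same.

One more look at the two barriers: the barrier in electronic energy above the separated molecules at B3LYP-D3(BJ)/def2-SVP in the gas phase for the trifluoromethoxy member, 2.5 kcal/mol, is higher than that for the trifluoromethyl member, -1.0 kcal/mol.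

How does the barrier go with the C4-C6 distance at the transition state?

In this pair the lower barrier in electronic energy above the separated molecules at ωB97M-V/def2-TZVP//B3LYP-D3(BJ)/def2-SVP in the gas phase goes with the longer C4-C6 distance at the transition state.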